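`C[Si](C)(C)[C:3]1=[CH:4]C[CH:9]=[CH:7]1.FC[CH:6]=[O:1]`

Note to self, one step only. From the drawing: the trimethylsilyl group sits on C3, which is doubly bonded to C4 and singly bonded to C7, all in a five-membered ring whose methylene links C4 and C9. In the other molecule the fluoromethyl group sits on the aldehyde carbon C6, which is doubly bonded to O1.

The step as drawn: `C[Si](C)(C)[C:3]1=[CH:4]C[CH:9]=[CH:7]1.FC[CH:6]=[O:1]>>C[Si](C)(C)[C:3]1=[CH:7][C@H:9]2C[C@@H:4]1[O:1][C@H:6]2CF`

The step drawn here, read from left to right, is a hetero-Diels-Alder reaction of a diene with a heterodienophile.

Two bonds form, C9-C6 and C4-O1. C4 is the direct neighbour of the silyl-bearing C3, and the fluoromethyl group stands on C6. In the product, C9-C7, C3-C4 and C6-O1 are single bonds, and C7-C3 has risen to a double bond. At the saddle point the reacting atoms form a ring of six atoms, and the shape is endo.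

What is open: how high is the barrier, and how far does that number differ from level to level? What does the reaction energy come to at each level?

The saddle point and the minima on both sides were optimised at B3LYP-D3(BJ)/def2-SVP, and every other level here is a single point on those geometries. Unless something else is named, an energy here is an electronic energy at B3LYP-D3(BJ)/def2-SVP in the gas phase and a barrier is counted from the separated molecules.

Start with the level of the optimisation. The calculation finds a barrier that comes to 10.5 kcal/mol in electronic energy above the separated molecules at B3LYP-D3(BJ)/def2-SVP in the gas phase. The step as a whole comes with a -15.4 kcal/mol reaction energy in electronic energy between the separate, relaxed molecules of the two sides at B3LYP-D3(BJ)/def2-SVP in the gas phase.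

Now a change of basis set alone. On the same geometries this change brings a barrier that comes to 9.4 kcal/mol in electronic energy above the separated molecules at B3LYP-D3(BJ)/6-31G(d)//B3LYP-D3(BJ)/def2-SVP in the gas phase. Set against B3LYP-D3(BJ)/def2-SVP, B3LYP-D3(BJ)/6-31G(d)//B3LYP-D3(BJ)/def2-SVP lowers the barrier, counted from the separated molecules, by 1.1 kcal/mol; both barriers are in electronic energy in the gas phase. For the two sides, the entry is a -16.3 kcal/mol reaction energy in electronic energy between the separate, relaxed molecules of the two sides at B3LYP-D3(BJ)/6-31G(d)//B3LYP-D3(BJ)/def2-SVP in the gas phase.

Then a different functional, with a different basis set as well. Here the saddle point stands at a barrier that comes to 14.4 kcal/mol in electronic energy above the separated molecules at M06-2X/6-311+G(d,p)//B3LYP-D3(BJ)/def2-SVP in the gas phase. Set against B3LYP-D3(BJ)/def2-SVP, M06-2X/6-311+G(d,p)//B3LYP-D3(BJ)/def2-SVP raises the barrier, counted from the separated molecules, by 3.9 kcal/mol; both barriers are in electronic energy in the gas phase. Between the two sides there is a -17.0 kcal/mol reaction energy in electronic energy between the separate, relaxed molecules of the two sides at M06-2X/6-311+G(d,p)//B3LYP-D3(BJ)/def2-SVP in the gas phase.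

The last level has another functional again, on the basis set of the optimisation. On those geometries the calculation yields a barrier that comes to 13.3 kcal/mol in electronic energy above the separated molecules at ωB97X-D/def2-SVP//B3LYP-D3(BJ)/def2-SVP in the gas phase. The two sides are separated by a -19.9 kcal/mol reaction energy in electronic energy between the separate, relaxed molecules of the two sides at ωB97X-D/def2-SVP//B3LYP-D3(BJ)/def2-SVP in the gas phase. Set against B3LYP-D3(BJ)/def2-SVP, ωB97X-D/def2-SVP//B3LYP-D3(BJ)/def2-SVP raises the barrier, counted from the separated molecules, by 2.8 kcal/mol; both barriers are in electronic energy in the gas phase.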